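Confronted with `[CH2:1]=[O+:7][O-:3].CC[OH:2]>>CC[O:2][CH2:1][O:7][OH:3]`, the forecaster thought of the alcohol oxygen O2 as a nucleophile reaching for the electrophilic carbon C1, and it reasoned that H2 would be handed over to the negatively polarized terminal oxygen O3. As drawn, from left to right, this step is a gas-phase addition of the O-H bond of a single water or alcohol molecule across a carbonyl oxide. Partner A is `[CH2:1]=[O+:7][O-:3]`, which bears C1, O3 and O7, and partner B is `CC[OH:2]`, which bears O2 and H2.

As drawn, C1 is a methylene carbon joined by a double bond to O7, which bears a formal positive charge and is joined in turn to O3, which bears a formal negative charge. The product is an open chain in which C1 carries O2 and O7, and the former H2 sits on O3. Two bonds form, C1-O2 and O3-H2, and one breaks, O2-H2, while C1-O7 drops to a single bond. The ethyl group stays attached to O2 on both sides of the drawing, and O7 stays joined to O3.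

The forecaster pictured these changes as coupled, so that the proton could move while the carbon-oxygen bond grew. It reasoned that the carbonyl oxide was a highly reactive species and that the product was far more stable. The barrier above the complex should therefore be low, limited to the reorganization needed to bring O2 over C1 and to tighten the contact between H2 and O3 into a proton transfer. The forecaster expected some residual rotational freedom of the complex to add to it. At the saddle point C1 should still be planar and only beginning to pyramidalize, so C1-O2 should stay long. The proton should stand roughly midway and still nearer its origin, which would leave O3-H2 stretched. With a low barrier and a large driving force, the transition state should look like the complex, and the forecaster concluded that it would be early.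

The calculation now takes over. The level is PBE0-D3(BJ)/def2-TZVP//B3LYP-D3(BJ)/def2-SVP in the gas phase and the energies are given in free energy (harmonic, 1 M), unless something else is named; a barrier is counted from the complex of the two partners. The structure between the two minima has a single imaginary frequency of 282i cm-1, and the path has a single stage. Overall the step comes with a reaction energy of -40.5 kcal/mol in free energy (harmonic, 1 M) between the minima at the two ends of the path at PBE0-D3(BJ)/def2-TZVP//B3LYP-D3(BJ)/def2-SVP in the gas phase. How high is the barrier on the way there? With the saddle point and the minima on both sides kept as optimised at B3LYP-D3(BJ)/def2-SVP, the barrier in free energy (harmonic, 1 M) above the complex of the two partners in the gas phase comes to 5.1 kcal/mol at B3LYP-D3(BJ)/def2-SVP, 4.5 kcal/mol at PBE0-D3(BJ)/def2-SVP, 4.4 kcal/mol at ωB97M-V/def2-TZVP, 6.6 kcal/mol at ωB97X-D/6-311+G(d,p) and 4.7 kcal/mol at PBE0-D3(BJ)/def2-TZVP. The blind forecast of 7.0 kcal/mol for the barrier in free energy (harmonic, 1 M) above the complex of the two partners at PBE0-D3(BJ)/def2-TZVP//B3LYP-D3(BJ)/def2-SVP in the gas phase came out 2.3 kcal/mol too high.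

Geometry comes next, and the new carbon-oxygen contact is the place to begin. The saddle point shows a C1-O2 distance of 2.05 Å at the transition state, on the way to a C1-O2 distance of 1.39 Å at the product end of the path. The blind forecast of 1.95 Å for C1-O2 at the transition state came out 0.10 Å too short, which counts as a hit. For the hydrogen arriving at O3, the same structure has an O3-H2 distance of 1.58 Å, beside an O3-H2 distance of 0.97 Å at the product end of the path. The blind forecast of 1.45 Å for O3-H2 at the transition state came out 0.13 Å too short. The third bond in play has an O2-H2 distance of 0.98 Å at the reactant end of the path and an O2-H2 distance of 1.04 Å at the transition state. O2-H2 at the transition state, 1.04 Å, is shorter than O3-H2, 1.58 Å. The motion across the saddle point divides among these bonds: C1-O2 makes up 53% of the stretching of the three forming and breaking bonds in the imaginary mode, O3-H2 makes up 43% of the stretching of the three forming and breaking bonds in the imaginary mode and O2-H2 makes up 5% of the stretching of the three forming and breaking bonds in the imaginary mode.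

Between the frontier orbitals of the partners, the gap from the HOMO of partner A to the LUMO of partner B at B3LYP-D3(BJ)/def2-SVP, 8.0 eV, is larger than the gap from the HOMO of partner B to the LUMO of partner A at B3LYP-D3(BJ)/def2-SVP, 4.7 eV. Deforming each partner to its saddle-point shape has its price, and the electronic distortion energy of partner B at B3LYP-D3(BJ)/def2-SVP in the gas phase, 2.9 kcal/mol, is smaller than that of partner A, 11.0 kcal/mol. Set against these costs stands an electronic interaction energy of -24.9 kcal/mol between the two distorted partners at the transition state at B3LYP-D3(BJ)/def2-SVP in the gas phase.

How far have the bonds come? For this question the bond orders are of Wiberg's kind, in the IAO basis and the charges are IAO charges, at B3LYP-D3(BJ)/def2-SVP. The saddle point carries a C1-O2 bond order of 0.31 at the transition state, an O3-H2 bond order of 0.21 and an O2-H2 bond order of 0.67. Alongside them stands a C1-O7 bond order of 1.46. Between the partners, partner B has given up 0.09 e of charge at the transition state, and partner A has taken up 0.09 e of charge at the transition state. In terms of progress, C1-O2 stands at 28% of its change in bond order at the transition state, and O3-H2 stands at 14% of its change in bond order. O2-H2 stands at 14% of its change in bond order, and O3-H2 and O2-H2 are about equally far along at the transition state. On average the three forming and breaking bonds stand at 19% of their change in bond order at the transition state. The blind forecast that the transition state would be early holds: the transition state is early.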